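The groups flanking each rotating bond come first in this answer, and they are read from the drawings one molecule at a time. In `[c:2]1(F)[c:5]([c:3](c(cc1OC)OC)[F:4])-[c:7]1[cH:8]ccc([c:1]1C)-c1sc2CNCCc2n1`, compound P, the bond C5-C7 joins a benzene ring carrying methoxy groups to a second benzene ring, which leads on through a thiazole to a fused saturated ring holding a secondary amine. Next to the axis of compound P, C3 bears a fluorine, C2 bears a fluorine, C1 bears a methyl group and C8 bears a hydrogen. In `c1c[c:10](F)[c:9]([c:16]([C:14]#N)c1)-[c:15]1[c:13]([F:11])ccc([cH:12]1)-c1n2c(nc(cn2)C(O)(C)C)nc1`, compound Q, the bond C15-C9 also joins two benzene rings, and the ring holding C15 carries a fused nitrogen-rich bicycle with a tertiary alcohol on its far side. Around C15-C9 of compound Q, C13 bears a fluorine, C12 bears a hydrogen, C10 bears a fluorine and C16 bears a cyano group. In `C(Sc1[nH]c(=O)[c:19]([c:23](-[c:22]2[c:17](cc(F)c[cH:21]2)[F:18])[n:20]1)C#N)c1cccc(C)c1`, compound R, the bond C22-C23 joins a fluorinated benzene ring to a pyrimidinone ring, whose sulfur atom links onward to a methylbenzyl group. Next to the axis of compound R, C21 bears a hydrogen, C17 bears a fluorine, N20 is bare and C19 bears a cyano group. In each the step is a biaryl-type turn through the plane. How do the barriers of these three molecules rank? Both energies and geometries are those of OrbMol v2 (a neural network potential). The route through the saddle point comes next, taken in the same order as the drawings. At the transition state C3 of compound P faces C8 and C2 faces C1. At the saddle point the twist about C5-C7 of compound P comes to 9°; it is about 65° before the turn and about 65° after the turn. Where C3 of compound P passes C8, F4···H8 closes to 1.90 Å at the saddle. In the flat form of compound Q C13 lines up with C16, and C12 with C10. The angle between the two ring planes of compound Q reads 1° at the saddle, against about 60° before the turn and about 60° after the turn. At the saddle point, where C13 of compound Q meets C16, F11···C14 is down to 2.36 Å. In the flat form of compound R C17 lines up with N20, and C21 with C19. The angle between the two ring planes of compound R goes from about 50° before the turn to 2° at the saddle and to about 55° after the turn. On the edge where C17 of compound R faces N20, the closest contact at the saddle point is F18···N20 at 2.55 Å. The molecules differ in more than the groups beside the axis. The energies complete the answer, and they rest on one stated level of calculation. The potential aims to copy ωB97M-V with def2-TZVPD. The reference point for every figure below is set in the same way for all three molecules. Counting starts at the first minimum, with gas-phase electronic energy. The calculation returns a barrier of 25.5 kcal/mol for compound P. One starting conformer of each molecule was followed. The end of compound P lies at 0.8 kcal/mol against the start, which counts as level. The same procedure gives an 18.7 kcal/mol barrier for compound Q and a climb of 7.0 kcal/mol to the saddle point for compound R. A single saddle point was computed for each molecule, and more may exist. The end of compound Q lies at 0.2 kcal/mol against the start, which counts as level. The end of compound R lies 1.6 kcal/mol above the start. Ranked by rising barrier: compound R, compound Q, compound P.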